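`CCC[C:6]([CH:7]=[CH2:8])=[CH2:9].O=C[CH:4]=[CH2:1]`

Start with the two molecules as drawn. In one, a propyl chain sits on C6. That carbon has a double bond to the methylene end C9 and a single bond to C7, and C7 has a double bond to the methylene end C8. In the other, the formyl group sits on C4, and C4 has a double bond to the bare methylene end C1.

Here is the reaction: `CCC[C:6]([CH:7]=[CH2:8])=[CH2:9].O=C[CH:4]=[CH2:1]>>CCC[C:6]1=[CH:7][CH2:8][CH2:1][C@@H:4](C=O)[CH2:9]1`. The new bonds C8-C1 and C9-C4 form, and the product holds a six-membered ring. C7-C6 rises to a double bond, while C8-C7, C6-C9 and C1-C4 each drop to a single bond.

The step drawn here, read from left to right, is a Diels-Alder reaction.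

The forecaster reasoned that the alkyl group on C6 should raise the highest occupied orbital of the diene. It reasoned that the aldehyde should lower the barrier against an unactivated alkene. The forecaster judged that the barrier should sit somewhat below that of plain butadiene with ethylene. The forecaster reasoned that turning two pi bonds into two sigma bonds should be strongly exothermic. It expected the lost conjugation in the dienophile to cost only a small amount.

Now to the energies. The setting, unless another is named: electronic energy, ωB97M-V/def2-TZVP//B3LYP-D3(BJ)/def2-SVP, the gas phase, with a barrier measured from the separated molecules. The endo path, with the formyl group s-cis to the C1-C4 double bond, has a barrier of 15.5 kcal/mol in electronic energy above the separated molecules at ωB97M-V/def2-TZVP//B3LYP-D3(BJ)/def2-SVP in the gas phase. The blind forecast of 17.0 kcal/mol for the barrier in electronic energy above the separated molecules at ωB97M-V/def2-TZVP//B3LYP-D3(BJ)/def2-SVP in the gas phase came out 1.5 kcal/mol too high, which counts as a hit.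

From where should a chemist count that climb? A second starting point is the complex of the two partners at the reactant end of the path. The same saddle point then stands at a barrier of 17.0 kcal/mol in electronic energy above the complex of the two partners at ωB97M-V/def2-TZVP//B3LYP-D3(BJ)/def2-SVP in the gas phase. How far apart do the two zeros lie? Counted from the complex of the two partners the barrier in electronic energy at B3LYP-D3(BJ)/def2-SVP in the gas phase is 3.0 kcal/mol higher than counted from the separated molecules. The depth of the complex is no sharp number here: in a double-zeta basis close partners borrow each other's basis functions, and that lowers both the complex and the transition state by a few kcal/mol against the separated molecules.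

Next, keep the geometries and swap the method. The barrier in electronic energy above the separated molecules in the gas phase, always with the saddle point and the minima on both sides as optimised at B3LYP-D3(BJ)/def2-SVP, comes to 8.1 kcal/mol at B3LYP-D3(BJ)/def2-SVP, 6.0 kcal/mol at PBE0-D3(BJ)/def2-SVP, 14.9 kcal/mol at ωB97X-D/6-311+G(d,p), 12.2 kcal/mol at ωB97X-D/def2-SVP and 15.5 kcal/mol at ωB97M-V/def2-TZVP. Taking each method in turn, going from B3LYP-D3(BJ)/def2-SVP to PBE0-D3(BJ)/def2-SVP//B3LYP-D3(BJ)/def2-SVP, in electronic energy in the gas phase, lowers the barrier, counted from the separated molecules, by 2.1 kcal/mol. Next, going from B3LYP-D3(BJ)/def2-SVP to ωB97X-D/def2-SVP//B3LYP-D3(BJ)/def2-SVP, in electronic energy in the gas phase, raises the barrier, counted from the separated molecules, by 4.1 kcal/mol. Then, going from B3LYP-D3(BJ)/def2-SVP to ωB97X-D/6-311+G(d,p)//B3LYP-D3(BJ)/def2-SVP, in electronic energy in the gas phase, raises the barrier, counted from the separated molecules, by 6.8 kcal/mol.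

Solvent comes last. For acetonitrile, going from the gas phase to a conductor-like polarizable continuum model of acetonitrile at B3LYP-D3(BJ)/def2-SVP, in electronic energy, moves the barrier, counted from the separated molecules, by 0.3 kcal/mol: the two values count as about the same. Likewise, going from the gas phase to the SMD (solvation model based on density) continuum model of acetonitrile at B3LYP-D3(BJ)/def2-SVP, in electronic energy, moves the barrier, counted from the separated molecules, by 0.1 kcal/mol: the two values count as about the same. For toluene, going from the gas phase to a conductor-like polarizable continuum model of toluene at B3LYP-D3(BJ)/def2-SVP, in electronic energy, moves the barrier, counted from the separated molecules, by 0.2 kcal/mol: the two values count as about the same. Also, going from the gas phase to the SMD (solvation model based on density) continuum model of toluene at B3LYP-D3(BJ)/def2-SVP, in electronic energy, moves the barrier, counted from the separated molecules, by 0.3 kcal/mol: the two values count as about the same.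

That leaves the product side. This step closes with a reaction energy that comes to -37.7 kcal/mol in electronic energy between the minima at the two ends of the path at B3LYP-D3(BJ)/def2-SVP in the gas phase. It also carries a reaction energy that comes to -39.4 kcal/mol in electronic energy between the minima at the two ends of the path at ωB97M-V/def2-TZVP//B3LYP-D3(BJ)/def2-SVP in the gas phase. The separated sides come with a reaction energy that comes to -46.7 kcal/mol in electronic energy between the separate, relaxed molecules of the two sides at ωB97M-V/def2-TZVP//B3LYP-D3(BJ)/def2-SVP in the gas phase. The blind forecast of -38.0 kcal/mol for the reaction energy in electronic energy between the separate, relaxed molecules of the two sides at ωB97M-V/def2-TZVP//B3LYP-D3(BJ)/def2-SVP in the gas phase came out 8.7 kcal/mol too high.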